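Here is the step as drawn, so read it with me: `COC(=O)[C@:9]12[C@H](C)[C@@H](Br)[C@H:3]([CH:7]=[CH:5]1)[O:8][C:2]2=O>>COC(=O)[C:9]1=[CH:5][CH:7]=[CH:3][C@H](Br)[C@H]1C.O=[C:2]=[O:8]`. The step drawn here, read from left to right, is a retro-Diels-Alder loss of carbon dioxide from the bicyclic adduct of a 2-pyrone and an alkene. Take the reacting atoms in turn. What sits on C9? A methyl ester group, and next to it the ring carbon that carries a methyl group. C9 is also bonded to C2 and to C5. And on C3? One hydrogen, O8 and C7, with the carbon that carries the bromine as its fourth neighbour. What links the bridgehead carbons C9 and C3? Three bridges of two atoms each: C2 and O8, with a carbonyl oxygen on C2; C5 and C7, joined by a double bond; and the two carbons that carry the methyl group and the bromine. The reactant is a bicyclic lactone, its lactone lying in the bridge of C2 and O8. Which bonds change? Two bonds break as drawn: C9-C2 and C3-O8. C2 and its two oxygens leave as carbon dioxide, and O8-C2 rises to a double bond. What becomes of the remaining six-membered ring? C9-C5 rises to a double bond, C7-C3 rises to a double bond, and C5-C7 drops to a single bond. The ring product is a cyclohexadiene, its diene spanning C9, C5, C7 and C3. Barriers are heights above the reactant at its lowest located minimum; barriers are told in electronic energy, at B3LYP-D3(BJ)/def2-SVP; the geometries are those optimised in the gas phase, and a solvent model enters by single-point energies on them. In the gas phase this step's barrier is 31.2 kcal/mol; in a conductor-like polarizable continuum model of acetonitrile it is 30.2 kcal/mol: the change of medium shifts the barrier by -1.0 kcal/mol. Taking the 400 counted steps of the class together, this change of medium moves the barrier by -1.8 kcal/mol in the median; -2.4 kcal/mol to -0.8 kcal/mol covers eight of ten steps; this step belongs to those counted and lies within that span. When a further step of the class is taken up, the barrier in the conductor-like model of acetonitrile is estimated as the one in the gas phase less 1.8 kcal/mol, in most cases within 1.0 kcal/mol, the span's greatest distance from the median; the margin tells how well the one medium's barrier can stand in for the other's, nothing on the continuum model's accuracy; at 1.0 kcal/mol the margin is over half of the median's 1.8 kcal/mol: the rule says which way the barrier shifts rather than how far. For the step at hand, 31.2 kcal/mol less 1.8 kcal/mol gives 29.4 kcal/mol, while the conductor-like model of acetonitrile gives 30.2 kcal/mol, and that leaves 0.8 kcal/mol, inside the margin; had nothing been taken off, 1.0 kcal/mol would lie between the two.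

How often such an estimate holds was counted on some computed cases of the class; for further cases it may hold less often.

On the same geometries the more reliable ωB97M-V/def2-TZVP gives this step a gas-phase barrier of 38.3 kcal/mol.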